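`CC[C:3]#[N+:4][O-:9].CC[C:6](C)=[CH2:2]>>CC[C:3]1=[N:4][O:9][C@@:6](C)(CC)[CH2:2]1`

`[CH:3]#[N+:4][O-:9].CC[C:6](C)=[CH2:2]>>CC[C@@:6]1(C)[O:9][N:4]=[CH:3][CH2:2]1`

Read from left to right, both reactions drawn here are of one class: each is a 1,3-dipolar cycloaddition of a nitrile oxide to an alkene.

The alkene is the same in both reactions, with a methylene end, C2, double-bonded to C6, and a methyl and an ethyl group on C6. The other partner is a nitrile oxide in both, a chain of three atoms, C3, N4 and O9, with a triple bond C3-N4, a formal plus charge on N4 and a formal minus charge on O9. The bond work as drawn is also the same for the ethyl member and the hydrogen member. C3-C2 forms at one end of the chain and O9-C6 forms at the other. C2-C6 drops to a single bond, and C3-N4 drops to a double bond. No bond breaks and no atom is lost. The one change between the two sits on C3: the ethyl member has an ethyl group there, the hydrogen member a hydrogen. C3 is itself an atom that gains a bond, so the changed group stands directly on a reacting carbon. Each product is a neutral five-membered ring running C3, N4, O9, C6, C2, and C6 now carries four different groups: methyl, ethyl, O9 and C2.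

Both kinds of energy are asked on one set of geometries, optimised at B3LYP-D3(BJ)/def2-SVP, with the harmonic frequencies from there; the level and the medium stay the same throughout: B3LYP-D3(BJ)/def2-SVP, in the gas phase; which barrier is the lower is said only for gaps over 1.0 kcal/mol; the zero of both barriers is the separated molecules; zero-point-corrected means that the zero-point energy of the harmonic vibrations is added to the electronic energy.

In electronic energy, the ethyl member has a barrier of 8.8 kcal/mol and the hydrogen member one of 9.5 kcal/mol; at 0.7 kcal/mol apart the two are too close to call.

The barriers in the zero-point-corrected energy are 9.4 kcal/mol for the ethyl member and 10.7 kcal/mol for the hydrogen member; the ethyl member's is the lower by 1.3 kcal/mol.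

With the change of the kind of energy the ethyl member's barrier moves by +0.6 kcal/mol and the hydrogen member's by +1.2 kcal/mol; the hydrogen member's barrier less the ethyl member's makes a gap of +0.7 kcal/mol before the change and of +1.3 kcal/mol after, a move of 0.6 kcal/mol.

For the 781 pairs counted in this class, which 884 reactions make up, the sizes of the moves have these medians: 0.8 kcal/mol for a barrier, 0.2 kcal/mol for a gap; for eight of ten gaps the move is 0.4 kcal/mol or less; 445 of the pairs have a gap that is called in electronic energy: in the zero-point-corrected energy the order is kept in 422 of these, turned round in none and too close to call in 23; this pair is among those counted.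

Where a further pair of the class comes in, take the gap in electronic energy as the estimate of the gap in the zero-point-corrected energy, usually to within 0.4 kcal/mol; against a gap's 0.2 kcal/mol, a barrier's own median move is 0.8 kcal/mol: twice as much or more; these numbers leave aside how near the harmonic treatment comes to the truth.

The gap of this pair moves by 0.6 kcal/mol, which lies beyond the 0.4 kcal/mol of eight in ten; the order of the two is too close to call in electronic energy and called in the zero-point-corrected energy, with the ethyl member the lower.

How often such an estimate holds was counted on some computed cases of the class; for further cases it may hold less often.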